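In `CC(=O)[CH:8]=[N+:3]=[N-:6].C/[CH:1]=[N:4]/C>>CC(=O)[C@H:8]1[N:3]=[N:6][N:4](C)[C@H:1]1C`, an acetyl group sits on C8 of the diazo compound, and C8 also carries one hydrogen. The neighbouring N3 bears the formal positive charge and the terminal N6 the formal negative charge. In the imine, C1 carries a methyl group and one hydrogen, N4 carries a methyl group, and the two methyl groups are drawn trans across the C1-N4 double bond. As drawn, from left to right, this step is a 1,3-dipolar cycloaddition of a diazo compound to an imine. Two bonds form: C8-C1 joins the diazo carbon to the imine carbon, and N6-N4 joins the terminal diazo nitrogen to the imine nitrogen. C8-N3 and C1-N4 each drop to a single bond. These changes close a neutral five-membered ring in which N3 and N6 have lost their formal charges. Within it, C8 and C1 are stereocentres: C8 bears the acetyl group and a hydrogen, C1 bears a methyl group and a hydrogen, and N4 keeps its methyl group as a ring nitrogen bonded to N6. On geometries from B3LYP-D3(BJ)/def2-SVP throughout: electronic energies in the gas phase, with barriers from the separated molecules. The barrier of this step: 26.7 kcal/mol at M06-2X/def2-TZVP; 24.6 kcal/mol at ωB97M-V/def2-TZVP; the move, -2.1 kcal/mol. The moves of 68 steps computed alike in its class have the median -1.8 kcal/mol; eight of ten of those steps lie between -2.4 kcal/mol and -0.9 kcal/mol: this step lies inside that span. The barrier at ωB97M-V/def2-TZVP of a next step computed alike is estimated by its barrier at M06-2X/def2-TZVP with the class's median added, give or take 0.9 kcal/mol: eight of ten or more of the steps counted came within the allowance. By themselves this step's two barriers differ by 2.1 kcal/mol; adding the median gives 24.9 kcal/mol and leaves 0.3 kcal/mol: within the allowance. This step belongs to the 68 steps counted.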